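In `C[C:9](=O)[C:1](C)(O)[C:6]#[CH:3]` the carbon C1 carries four different neighbours: a methyl group, a hydroxyl group, the acetyl carbon C9 and the alkyne carbon C6. C6 is triply bonded to C3, which bears the only hydrogen of the alkyne.

What has to change to reach `C[C:9](=O)[CH:3]=[C:6]=[C:1](C)O`? The acetyl group leaves C1 and arrives at the other end of the alkyne. C1-C9 breaks and C9-C3 forms. C1-C6 rises to a double bond and C3-C6 drops to a double bond, so the product has two double bonds meeting at C6, with the hydroxyl and methyl groups still on C1 and the acetyl group on C3 next to its hydrogen.

What shape does the saddle point take? C9 is passed from C1 to C3 across C6, and at the transition state the reacting atoms C1, C6, C3 and C9 form a ring of four atoms. The saddle point and the minima on both sides of it were optimised at B3LYP-D3(BJ)/def2-SVP in the gas phase.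

How high is the barrier for this acetyl shift, and what do the other levels give for it? One convention comes ahead of the energies: what follows is electronic energy at B3LYP-D3(BJ)/def2-SVP in the gas phase wherever nothing else is named, with each barrier counted from the minimum at the reactant end of the path.

For the barrier itself, keeping the structures of the saddle point and of the minima on both sides as B3LYP-D3(BJ)/def2-SVP gave them, the barrier in electronic energy above the minimum at the reactant end of the path in the gas phase is 52.1 kcal/mol at B3LYP-D3(BJ)/def2-SVP, 56.0 kcal/mol at M06-2X/def2-TZVP and 57.5 kcal/mol at ωB97M-V/def2-TZVP.

What does the step release or cost between its two minima? The geometry's own level yields a reaction energy of -12.7 kcal/mol in electronic energy between the minima at the two ends of the path at B3LYP-D3(BJ)/def2-SVP in the gas phase. The single points come next, with a reaction energy of -8.4 kcal/mol in electronic energy between the minima at the two ends of the path at M06-2X/def2-TZVP//B3LYP-D3(BJ)/def2-SVP in the gas phase. The third value is a reaction energy of -8.5 kcal/mol in electronic energy between the minima at the two ends of the path at ωB97M-V/def2-TZVP//B3LYP-D3(BJ)/def2-SVP in the gas phase.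

How far does each barrier stand from that of the geometry's own level? In electronic energy in the gas phase, the change from B3LYP-D3(BJ)/def2-SVP to M06-2X/def2-TZVP//B3LYP-D3(BJ)/def2-SVP raises the barrier, counted from the minimum at the reactant end of the path, by 3.9 kcal/mol. In electronic energy in the gas phase, the change from B3LYP-D3(BJ)/def2-SVP to ωB97M-V/def2-TZVP//B3LYP-D3(BJ)/def2-SVP raises the barrier, counted from the minimum at the reactant end of the path, by 5.3 kcal/mol.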